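`Fc1ccc([N:1]=[N+:7]=[N-:8])cc1.C1[CH:6]=[CH:3]1`

The ring in which the bonds change at the transition state holds five atoms: N1, N7 and N8 of an azide, and C3 and C6 of a cyclopropene. The azide is `Fc1ccc([N:1]=[N+:7]=[N-:8])cc1`. Its three nitrogens form an unbranched chain. N1 is bonded to a benzene ring, N7 stands in the middle of the chain with a formal positive charge, and N8 stands at the free end with a formal negative charge. The benzene ring carries one further substituent, a fluorine atom, on the carbon para to the one that holds N1.

The partner is `C1[CH:6]=[CH:3]1`, a ring of three carbons. C3 and C6 are joined by its double bond. Each of them carries one hydrogen, and both are bonded to the third ring carbon, a methylene group. The drawing shows no other substituent on this molecule.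

Two new bonds form in this step: N1-C6 and N8-C3. N1-N7 drops to a single bond, and C6-C3 drops to a single bond. Nothing leaves, and the product contains every atom of both reactants.

That product is `Fc1ccc([N:1]2[N:7]=[N:8][C@@H:3]3C[C@H:6]23)cc1`, a bicyclic molecule drawn with no formal charges. Its five-membered ring consists of three nitrogens and two carbons, and it shares one edge with a three-membered ring of carbons. The benzene ring stays on N1, which is now bonded to N7 and C6 as well. A double bond joins N7 to N8 in the drawn product, and N8 is bonded to C3. The methylene group now bridges C3 and C6 in the three-membered ring, each of these two carbons keeps its hydrogen, and the fluorine stays para to N1 on the benzene ring.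

52 reactions that we have computed ourselves make up a card of this reaction's class: each, as drawn, a 1,3-dipolar cycloaddition of an azide to an alkene, each with a path that joins its two ends; all of them pair an azide with a cyclopropene. Energies are electronic energies at ωB97M-V/def2-TZVP//B3LYP-D3(BJ)/def2-SVP in the gas phase; a barrier counts from the separated molecules. From 13.7 kcal/mol to 15.8 kcal/mol run the middle eight tenths of the card's barriers; the median of all is 14.8 kcal/mol. With each member left out in turn, the median of the others misses its barrier by 0.9 kcal/mol on the mean and comes within two kcal/mol for 90% of them. Left out in its turn, this reaction is given 14.8 kcal/mol. The barrier from the calculation itself is 14.3 kcal/mol. Against the card's middle eight tenths this barrier lies inside the span. The estimate missed by 0.5 kcal/mol, too high; that is about as large as the card's mean error of 0.9 kcal/mol. At the saddle point, for N1-C6 the card's middle eight tenths run from 2.21 Å to 2.31 Å, the card's estimate is 2.25 Å, the calculated length 2.25 Å; for N8-C3 the card's middle eight tenths run from 2.19 Å to 2.26 Å, the card's estimate is 2.23 Å, the calculated length 2.23 Å. By how far its bonds have changed, this is an early transition state.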